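In `CC(=O)[NH:2][C:8](C)=O` the nitrogen N2 carries one hydrogen and two acetyl groups; C8 is the carbonyl carbon of one of them and bears a methyl group and an oxygen. In `C[C:9]#[N:3]` the carbon C9 holds a methyl group and is joined by a triple bond to the terminal nitrogen N3.

Which bonds must change to reach `CC(=O)[NH:2]/[N:3]=[C:9](/C)[C:8](C)=O`? N2-C8 breaks. C8-C9 forms and N2-N3 forms. The nitrile unit thus ends up between the nitrogen and the acetyl carbon that were bonded to each other in the imide. C9-N3, drawn triple in the nitrile, is drawn double in the product.

What shape does the saddle point take? The reacting atoms N2, C8, C9 and N3 form a ring of four atoms there. The saddle point and the minima on both sides of it were optimised at B3LYP-D3(BJ)/def2-SVP in the gas phase; every other level is a single point on those geometries.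

How high is the barrier of this step, and how does the number differ between the levels? A convention comes ahead of the answer: energies are given in electronic energy at B3LYP-D3(BJ)/def2-SVP in the gas phase, unless something else is named, and a barrier is counted from the separated molecules.

At the level of the geometries the insertion has a barrier of 80.3 kcal/mol in electronic energy above the separated molecules at B3LYP-D3(BJ)/def2-SVP in the gas phase. With the dispersion term left out, the calculation gives a barrier of 86.0 kcal/mol in electronic energy above the separated molecules at B3LYP/def2-SVP//B3LYP-D3(BJ)/def2-SVP in the gas phase.

What do the two levels with the triple-zeta basis set yield? One of them returns a barrier of 92.2 kcal/mol in electronic energy above the separated molecules at M06-2X/def2-TZVP//B3LYP-D3(BJ)/def2-SVP in the gas phase. For the other, the computed value is a barrier of 88.8 kcal/mol in electronic energy above the separated molecules at ωB97M-V/def2-TZVP//B3LYP-D3(BJ)/def2-SVP in the gas phase.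

What is the share of the dispersion term? At B3LYP-D3(BJ)/def2-SVP, in electronic energy, the D3(BJ) dispersion term lowers the barrier, counted from the separated molecules, by 5.7 kcal/mol.

Where do the other two levels stand against the level of the geometries? Set against B3LYP-D3(BJ)/def2-SVP, M06-2X/def2-TZVP//B3LYP-D3(BJ)/def2-SVP raises the barrier, counted from the separated molecules, by 11.9 kcal/mol, both in electronic energy in the gas phase. Set against B3LYP-D3(BJ)/def2-SVP, ωB97M-V/def2-TZVP//B3LYP-D3(BJ)/def2-SVP raises the barrier, counted from the separated molecules, by 8.5 kcal/mol, both in electronic energy in the gas phase.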